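`c1cn[n:3][c:5]([N:4]=[N+:7]=[N-:2])c1>>c1cn[n:3]2[n:2][n:7][n:4][c:5]2c1`

`Clc1cc[c:5]([N:4]=[N+:7]=[N-:2])[n:3]n1>>Clc1cc[c:5]2[n:4][n:7][n:2][n:3]2n1`

Taken from left to right as drawn, each of the two reactions is an azide-tetrazole ring closure.

Both the hydrogen member and the chloro member have on the left-hand side a six-membered ring of four carbons and two adjacent nitrogens, one of which is N3. C5 is bonded to N3 and carries an open azide chain, attached through N4 and running through N7 to N2 at its free end. In this chain N7 bears a positive formal charge and N2 a negative one. The right-hand side of both members has two fused rings: the six-membered ring shares C5 and N3 with a five-membered tetrazole ring of C5, N4, N7, N2 and N3, and N7 and N2 bear no formal charge. The one new bond is N3-N2, which closes this ring, and no bond of the left-hand side is gone. The hydrogen member has a hydrogen atom on one ring carbon, and the chloro member has a chlorine atom there. That carbon is bonded to the unlabelled ring nitrogen and holds this place on both sides. The group stands on no atom whose bonds change and next to none of them: one ring nitrogen lies between its carbon and N3, and two ring carbons lie between its carbon and C5.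

For both members the reaction energy is taken between the reactant and the product, each at its lowest located minimum, right-hand side less left-hand side; reactants and products keep the structures optimised at B3LYP-D3(BJ)/def2-SVP, at whichever level their energy is computed; neither the kind of energy nor the medium changes: each number is an electronic reaction energy in the gas phase; a difference of 1.0 kcal/mol or less is too close to call; above that, the lower reaction energy is the more negative or less positive one.

The hydrogen member has a reaction energy of -4.8 kcal/mol at B3LYP/def2-SVP, the chloro member one of -3.3 kcal/mol; the difference comes to 1.5 kcal/mol, and the lower value belongs to the hydrogen member.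

For the reaction energy at B3LYP-D3(BJ)/def2-SVP the calculation returns -5.4 kcal/mol for the hydrogen member and -4.0 kcal/mol for the chloro member, so that the hydrogen member lies 1.4 kcal/mol lower.

Subtracting the hydrogen member's reaction energy from the chloro member's gives the energy of a formal exchange: the chloro member's reaction forwards, the hydrogen member's backwards.

As the level changes, the hydrogen member's reaction energy shifts by -0.6 kcal/mol, the chloro member's by -0.7 kcal/mol; with its sign, the difference is +1.5 kcal/mol before and +1.4 kcal/mol after the change, 0.1 kcal/mol apart.

From 391 reactions of this class 447 pairs were formed and counted: signs aside, the median is 0.7 kcal/mol for a reaction energy's shift and 0.1 kcal/mol for a difference's change, and 0.1 kcal/mol bounds the change in eight pairs out of ten; ranking is possible at B3LYP/def2-SVP for 166 pairs: at B3LYP-D3(BJ)/def2-SVP the ranking comes out the same in 159, opposite in none, too close to call in 7; the pairs counted for the class include this pair.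

If a pair is a new one of this class, the difference at B3LYP/def2-SVP is kept as the estimate at B3LYP-D3(BJ)/def2-SVP, with 0.1 kcal/mol either way covering eight cases out of ten; the lower member stays the lower in 159 of 166 pairs that can be ranked; one reaction energy alone shifts by 0.7 kcal/mol in the median, at least double the 0.1 kcal/mol of a difference; whether either level is right in itself, these counts do not say.

Carried over unchanged, this pair's difference would be off by 0.1 kcal/mol, within the 0.1 kcal/mol allowed; the ranking is the same both times: the hydrogen member lies lower at B3LYP/def2-SVP and at B3LYP-D3(BJ)/def2-SVP.

How often such an estimate holds was counted on some computed cases of the class; for further cases it may hold less often.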